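`C[C@@H:6]1[CH2:8][C:2](=O)[O:3]1>>C[CH:6]=[CH2:8].O=[C:2]=[O:3]`

`O=[C:2]1[CH2:8][C@H:6](c2ccc(Br)cc2)[O:3]1>>O=[C:2]=[O:3].Brc1ccc([CH:6]=[CH2:8])cc1`

As drawn, from left to right, either reaction is a loss of carbon dioxide from a beta-lactone ([2+2] cycloreversion to an alkene).

What stays the same in both reactions is the four-membered ring. C2 is a carbonyl carbon, bonded to its exocyclic oxygen, to the ring oxygen O3 and to the methylene carbon C8. O3 is bonded to C6, and C6 closes the ring to C8. In the methyl member and the 4-bromophenyl member alike, the ring is a cyclic ester, and C6 is a stereocentre carrying one hydrogen. Two ring bonds break, C8-C2 and C6-O3, and they lie opposite each other in the ring. No new bond forms between atoms that were apart. The two remaining ring bonds, C8-C6 and O3-C2, each rise to a double bond. C2 departs with O3 and its exocyclic oxygen as carbon dioxide, the same product in both reactions. C6 and C8 remain as an alkene. The one group changed stands directly on C6, an atom that loses its bond to O3. The methyl member has a methyl group there, and its alkene is propene. The 4-bromophenyl member has a benzene ring joined through one ring carbon, with bromine on the ring carbon opposite, and its alkene keeps that group on C6.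

Gaps of 1.0 kcal/mol or less are left uncalled; electronic energy and the gas phase apply to every barrier here; the geometries come from B3LYP-D3(BJ)/def2-SVP for both levels; both members' barriers are counted from the reactant at its lowest located minimum. The methyl member's barrier stands at 37.1 kcal/mol and the 4-bromophenyl member's at 32.0 kcal/mol at B3LYP-D3(BJ)/def2-SVP: the 4-bromophenyl member has the lower barrier, by 5.1 kcal/mol. The methyl member comes to a barrier of 34.0 kcal/mol at B3LYP-D3(BJ)/def2-TZVP, the 4-bromophenyl member to one of 28.2 kcal/mol; the 4-bromophenyl member's is the lower by 5.8 kcal/mol. Going from B3LYP-D3(BJ)/def2-SVP to B3LYP-D3(BJ)/def2-TZVP, the barrier of the methyl member moves by -3.1 kcal/mol, that of the 4-bromophenyl member by -3.8 kcal/mol; the 4-bromophenyl member's barrier less the methyl member's makes a gap of -5.1 kcal/mol before the change and of -5.8 kcal/mol after, a move of 0.7 kcal/mol. For the 196 pairs counted in this class, which 106 reactions make up, the sizes of the moves have these medians: 3.4 kcal/mol for a barrier, 0.5 kcal/mol for a gap; for eight of ten gaps the move is 1.0 kcal/mol or less; the order that is called at B3LYP-D3(BJ)/def2-SVP, in 151 pairs, stands at B3LYP-D3(BJ)/def2-TZVP in 140, is turned round in none and is too close to call in 11; the count takes in this pair too. For a further pair of this class, the gap at B3LYP-D3(BJ)/def2-TZVP is estimated as the gap at B3LYP-D3(BJ)/def2-SVP, plus or minus 1.0 kcal/mol in eight cases of ten; a single barrier is another matter: its median move, 3.4 kcal/mol, is at least twice the gap's, 0.5 kcal/mol; none of these numbers says how accurate either level is. The gap of this pair moves by 0.7 kcal/mol, which lies within the 1.0 kcal/mol that covers eight cases of ten; the pair's order holds: the 4-bromophenyl member has the lower barrier at B3LYP-D3(BJ)/def2-SVP and at B3LYP-D3(BJ)/def2-TZVP.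

How often such an estimate holds was counted on some computed cases of the class; for further cases it may hold less often.

The barriers are better taken from ωB97M-V/def2-TZVP, which on the same geometries gives 41.3 kcal/mol for the methyl member and 39.2 kcal/mol for the 4-bromophenyl member.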